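Which bonds have to be made and broken? In `C[C:1](=[O:7])[SiH2:3]c1ccc([N+](=O)[O-])cc1>>C[C:1][O:7][SiH2:3]c1ccc([N+](=O)[O-])cc1`, Si3-O7 has to form and Si3-C1 has to break.

As drawn, from left to right, this step is a 1,2-shift of silicon from carbon to oxygen in an acylsilane.

What stands on the left? C1 is the carbonyl carbon of an acetyl group: it carries a methyl group, a double bond to O7, and Si3. O7 has C1 as its one neighbour. Si3 bears two hydrogens and a phenyl ring, and that ring has a nitro group para to silicon.

What stands on the right? O7 now bridges C1 and Si3, with one single bond to each. C1 has two neighbours, the methyl carbon and O7, and carries no hydrogen. It is drawn as a neutral carbene carbon, and the molecule is a silyloxy carbene.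

What happens to the link between C1 and O7? C1-O7 drops to a single bond: it is drawn double on the left and single on the right.

How do the reacting atoms count up? Counted by bond order, C1 has four bonds on the left and two on the right. O7 has two on each side, and Si3 has four on each side.

Does any atom enter or leave? None does: the two sides are isomers.

A reaction energy is the difference between the reactant and the product, each at its lowest located minimum; both levels are run on one set of geometries, from B3LYP-D3(BJ)/def2-SVP; electronic energies in the gas phase are used throughout.

At B3LYP-D3(BJ)/def2-SVP this step's reaction energy is 33.1 kcal/mol; at ωB97M-V/def2-TZVP it is 26.2 kcal/mol, a shift of -6.9 kcal/mol.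

Among the 105 steps counted for this class, the same change of level shifts the reaction energy by -6.6 kcal/mol in the median, by -6.9 kcal/mol to -6.3 kcal/mol in eight of ten; this step, one of those counted, lies at the lower end of that span.

Given a further step of the class, the reaction energy at ωB97M-V/def2-TZVP is estimated as the one at B3LYP-D3(BJ)/def2-SVP less 6.6 kcal/mol, with a margin of 0.3 kcal/mol, as far as that span reaches from the median; the margin is on the shift between the two levels alone, not on how accurate either level is.

On this step: 33.1 kcal/mol less 6.6 kcal/mol gives 26.5 kcal/mol; the calculation at ωB97M-V/def2-TZVP has 26.2 kcal/mol, a gap of 0.3 kcal/mol, inside the margin.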